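What bonds change in this step, and what barrier does it carry? The bond to be made in `C[C:2](=[O:7])[SiH2:9]c1ccccn1>>C[C:2][O:7][SiH2:9]c1ccccn1` is Si9-O7, and the bond to be broken is Si9-C2. The step drawn here, read from left to right, is a 1,2-shift of silicon from carbon to oxygen in an acylsilane. In the reactant, C2 is the carbonyl carbon: it bears a methyl group and Si9, and a double bond joins it to O7. Si9 has four single bonds, to C2, to two hydrogens and to a pyridine ring. That six-membered ring holds one nitrogen, and Si9 is attached to the ring carbon next to that nitrogen. The product is a carbene. Its C2 is drawn with two bonds, one to the methyl group and one to O7, and it carries no hydrogen. C2-O7 drops to a single bond. In the product, O7 is a bridge with two single bonds, one to C2 and one to Si9. Barriers are heights above the reactant at its lowest located minimum; the geometries are those optimised in the gas phase, and a solvent model enters by single-point energies on them; all barriers rest on electronic energies from B3LYP-D3(BJ)/def2-SVP. In the gas phase this step's barrier is 35.9 kcal/mol; in a conductor-like polarizable continuum model of acetonitrile it is 36.2 kcal/mol; the shift with the change of medium is +0.3 kcal/mol. Across the 105 steps counted in this class, the shift of the barrier has +1.0 kcal/mol as its median and +0.2 kcal/mol to +1.7 kcal/mol as the span of eight in ten; this step belongs to those counted and lies within that span. Where a further step of this class comes in, add 1.0 kcal/mol to the value in the gas phase, and the result estimates that step's barrier in the conductor-like model of acetonitrile, in most cases within 0.8 kcal/mol (so far does the span reach from its median); the margin is on the shift alone, not on how true the continuum model is; at 0.8 kcal/mol the margin is over half of the median's 1.0 kcal/mol: the rule says which way the barrier shifts rather than how far. With this step's own numbers the rule reads 35.9 kcal/mol plus 1.0 kcal/mol, or 36.9 kcal/mol; the calculation in the conductor-like model of acetonitrile gives 36.2 kcal/mol, a distance of 0.7 kcal/mol, inside the margin; had nothing been added, only 0.3 kcal/mol would lie between the two: this step is served better without the rule.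

How often such an estimate holds was counted on some computed cases of the class; for further cases it may hold less often.

On the same geometries the more reliable ωB97M-V/def2-TZVP gives this step a gas-phase barrier of 28.3 kcal/mol.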